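Seeing `C[O:9][NH:6][CH:1](C)[CH3:8]>>C[O:9][C@@H:1](C)[NH:6][CH3:8]`, the forecaster thought of a double migration across the C1-N6 bond. Read off the drawing: in the reactant, C1 carries two methyl groups, one of them C8, and is joined to N6, and N6 holds the methoxy oxygen O9. In the product, C1 holds O9 and its other methyl group, N6 holds C8, and the C1-N6 bond is there on both sides. So C1-C8 and N6-O9 break, C8-N6 and C1-O9 form, and the reacting atoms make a ring of four atoms at the transition state.

Now the reasoning from the structures alone. The forecaster pictured C8 and O9 trading partners in one exchange. It reasoned that an exchange with four bonds partly made or broken at once should be costly. The forecaster thought a methyl group would migrate poorly. It judged the carbon-carbon bond to be strong. It thought the nitrogen-oxygen bond weak and readily polarized, and that the oxygen lone pairs could stabilize positive character at C1. Even so, the forecaster concluded that the barrier would stay dominated by the stretching of two bonds, here mistakenly calling both strong when only the carbon-carbon bond is.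

For the geometry, the breaking C1-C8 bond should be stretched beyond its normal length. The forecaster reasoned that the forming C1-O9 bond should be comparably extended, since the oxygen would arrive as the methyl departed. It reasoned that both groups would stand roughly midway between old and new partners, and that the transition state would lie centrally on the path.

Now the calculation: what follows is electronic energy at M06-2X/def2-TZVP on geometries from B3LYP-D3(BJ)/def2-SVP in the gas phase wherever nothing else is named, with each barrier counted from the minimum at the reactant end of the path. Overall, the step comes with a -28.5 kcal/mol reaction energy in electronic energy between the minima at the two ends of the path at M06-2X/def2-TZVP//B3LYP-D3(BJ)/def2-SVP in the gas phase. How high is the climb? The computed answer is a barrier in electronic energy above the minimum at the reactant end of the path at M06-2X/def2-TZVP//B3LYP-D3(BJ)/def2-SVP in the gas phase that comes to 94.4 kcal/mol. The blind forecast of 58.0 kcal/mol for the barrier in electronic energy above the minimum at the reactant end of the path at M06-2X/def2-TZVP//B3LYP-D3(BJ)/def2-SVP in the gas phase was 36.4 kcal/mol too low.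

On to the geometry, bond by bond. What happens to the carbon-carbon bond? The path starts with C1-C8 measuring 1.53 Å at the reactant end of the path, and the saddle point has C1-C8 measuring 2.09 Å at the transition state. The forecast of 2.15 Å for C1-C8 was 0.06 Å too long, which counts as a hit. And the new carbon-oxygen bond? The path ends with C1-O9 measuring 1.41 Å at the product end of the path, and the optimised saddle point has C1-O9 measuring 2.12 Å at the transition state. The forecast of 2.05 Å for C1-O9 was 0.07 Å too short, which counts as a hit. The other two sides of the ring come next. The path starts with N6-O9 measuring 1.43 Å at the reactant end of the path, and the saddle point shows N6-O9 measuring 2.04 Å at the transition state. For the new carbon-nitrogen bond, the path ends with C8-N6 measuring 1.45 Å at the product end of the path, and the saddle point shows C8-N6 measuring 2.04 Å at the transition state.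

A note on the measures used next: bond orders are Wiberg bond orders in the IAO basis and charges are IAO charges, at B3LYP-D3(BJ)/def2-SVP. What do the charges do? Start with the oxygen: the path opens with -0.33 e on O9 at the reactant end of the path, and the saddle point carries -0.57 e on O9 at the transition state. Then the central carbon: the path opens with 0.02 e on C1 at the reactant end of the path, and the saddle point carries 0.18 e on C1 at the transition state.

Next, the bond orders at the saddle point. The bond order of C1-C8 at the transition state, 0.36, and that of N6-O9, 0.33, are about the same. The bond order of C1-O9 at the transition state, 0.23, is smaller than that of C8-N6, 0.37. How far has each bond come? C1-C8 has made 65% of its change in bond order at the transition state, and N6-O9 has made 69% of its change in bond order. On the forming side, C8-N6 has made 35% of its change in bond order, and C1-O9 has made 23% of its change in bond order. Across the whole ring, on average the four forming and breaking bonds stand at 48% of their change in bond order, with a synchronicity of 0.74 at the transition state. Along the path C1-C8 changes before C1-O9, and along the path C1-O9 lags behind N6-O9. The path has a single stage. Where on that path does the saddle point stand? The blind forecast that the transition state would be central holds: the transition state is central.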